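`C/[CH:4]=[N+:3](/C)[O-:9].[CH:6]#[CH:1]>>C[C@@H:4]1[N:3](C)[O:9][CH:1]=[CH:6]1`

`C=C/[CH:4]=[N+:3](/C)[O-:9].[CH:6]#[CH:1]>>C=C[C@@H:4]1[N:3](C)[O:9][CH:1]=[CH:6]1`

Read from left to right, both reactions drawn here are of one class: each is a 1,3-dipolar cycloaddition of a nitrone to an alkyne.

The single change between the two structures is the group on C4: a methyl group in the methyl member, a vinyl group in the vinyl member. Each nitrone has a double bond C4-N3, with N3 carrying a positive charge and a methyl group, and O9 on N3 carrying a negative charge. The partner in both is acetylene, with a triple bond C6-C1. In both reactions C4-C6 forms and O9-C1 forms. C4-N3 drops to a single bond, C6-C1 drops to a double bond, and no drawn bond breaks. The changed group sits directly on C4, an atom that gains a new bond. Each product is a neutral ring of five atoms, C4, N3, O9, C1 and C6, with the methyl group still on N3. The vinyl member's own carbon-carbon double bond stays untouched in its product.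

Both members' barriers are counted from the separated molecules; both levels are asked on one set of geometries, optimised at B3LYP-D3(BJ)/def2-SVP; the numbers compared are electronic energies in the gas phase; which barrier is the lower is said only for gaps over 1.0 kcal/mol. At B3LYP-D3(BJ)/def2-SVP the barrier is 9.6 kcal/mol for the methyl member and 11.3 kcal/mol for the vinyl member; the gap is 1.7 kcal/mol, and the lower barrier is the methyl member's. The methyl member comes to a barrier of 14.1 kcal/mol at B3LYP-D3(BJ)/def2-TZVP, the vinyl member to one of 15.5 kcal/mol; the methyl member's is the lower by 1.4 kcal/mol. From B3LYP-D3(BJ)/def2-SVP to B3LYP-D3(BJ)/def2-TZVP the methyl member's barrier moves by +4.5 kcal/mol and the vinyl member's by +4.2 kcal/mol; the gap between the two, counted as the vinyl member's barrier less the methyl member's, changes from +1.7 kcal/mol to +1.4 kcal/mol, by 0.3 kcal/mol. Among 266 counted pairs that 274 reactions of the class form, barriers move by 4.9 kcal/mol in the median, gaps by 0.4 kcal/mol, each taken without its sign; in eight of ten pairs the gap moves by 0.8 kcal/mol at most; of the 183 pairs whose gap is called at B3LYP-D3(BJ)/def2-SVP, the order is kept at B3LYP-D3(BJ)/def2-TZVP by 165, turned round by none and too close to call for 18; this pair is one of those counted. Turning to a further pair of the class, the gap at B3LYP-D3(BJ)/def2-SVP carries over to B3LYP-D3(BJ)/def2-TZVP as it is, within 0.8 kcal/mol in eight cases of ten; the barriers themselves move at least twice as far: 4.9 kcal/mol in the median against 0.4 kcal/mol; none of these numbers says how accurate either level is. With 0.3 kcal/mol, the move of this pair's gap lies within the 0.8 kcal/mol that eight of ten keep; the pair's order holds: the methyl member has the lower barrier at B3LYP-D3(BJ)/def2-SVP and at B3LYP-D3(BJ)/def2-TZVP.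

How often such an estimate holds was counted on some computed cases of the class; for further cases it may hold less often.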